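`C1CO[B:2]([CH2:9][CH:5]=[CH2:8])O1.FC(F)(F)[CH:3]=[O:1]`

Six atoms make up the ring at the saddle point: O1, C3, C8, C5, C9 and B2, and the calculation finds this ring in a boat shape. The allyl boronate `[CH2:8]=[CH:5][CH2:9][B:2]1OCCO1` brings B2, C9, C5 and C8; the aldehyde `[O:1]=[CH:3]C(F)(F)F`, which carries a trifluoromethyl group on C3, brings C3 and O1. Written with labels, the step is `C1CO[B:2]([CH2:9][CH:5]=[CH2:8])O1.FC(F)(F)[CH:3]=[O:1]>>FC(F)(F)[C@@H:3]([CH2:8][CH:5]=[CH2:9])[O:1][B:2]1OCCO1`.

Reading the drawn structures, two bonds form and one breaks. C8-C3 forms between the free end of the allyl group and the carbonyl carbon. B2-O1 forms between boron and the carbonyl oxygen. C9-B2 breaks, which releases the allyl group from boron. Within the allyl unit the double bond changes place: C5-C9 rises to a double bond, and C8-C5 drops to a single bond. O1-C3 drops to a single bond as well, so the product `C=CC[C@@H](OB1OCCO1)C(F)(F)F` is a borate ester of a homoallylic alcohol, with the five-membered dioxaborolane ring untouched.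

The saddle point and the minima on both sides were optimised once, and every other level is a single point on those structures. How high is the barrier at the geometry's own level? What does each of the other levels make of it? A convention comes before any energy: the level is B3LYP-D3(BJ)/def2-SVP in the gas phase and the energies are given in electronic energy, unless something else is named; a barrier is counted from the separated molecules.

The optimisation level itself yields a barrier of 2.3 kcal/mol in electronic energy above the separated molecules at B3LYP-D3(BJ)/def2-SVP in the gas phase. With the dispersion term left off, the same structures have a barrier of 10.5 kcal/mol in electronic energy above the separated molecules at B3LYP/def2-SVP//B3LYP-D3(BJ)/def2-SVP in the gas phase. On that term alone, at B3LYP-D3(BJ)/def2-SVP, in electronic energy, the D3(BJ) dispersion term lowers the barrier, counted from the separated molecules, by 8.2 kcal/mol. Next in the series is a barrier of 11.2 kcal/mol in electronic energy above the separated molecules at ωB97X-D/6-311+G(d,p)//B3LYP-D3(BJ)/def2-SVP in the gas phase. Then comes a barrier of 11.8 kcal/mol in electronic energy above the separated molecules at ωB97X-D/def2-TZVP//B3LYP-D3(BJ)/def2-SVP in the gas phase. The remaining level has a barrier of 8.8 kcal/mol in electronic energy above the separated molecules at ωB97M-V/def2-TZVP//B3LYP-D3(BJ)/def2-SVP in the gas phase.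

The reaction energies are a separate matter. For the optimisation level the calculation finds a reaction energy in electronic energy between the separate, relaxed molecules of the two sides at B3LYP-D3(BJ)/def2-SVP in the gas phase that comes to -53.6 kcal/mol. The dispersion-free single points have a reaction energy in electronic energy between the separate, relaxed molecules of the two sides at B3LYP/def2-SVP//B3LYP-D3(BJ)/def2-SVP in the gas phase that comes to -47.5 kcal/mol. Then there is a reaction energy in electronic energy between the separate, relaxed molecules of the two sides at ωB97X-D/6-311+G(d,p)//B3LYP-D3(BJ)/def2-SVP in the gas phase that comes to -48.7 kcal/mol. Beside it stands a reaction energy in electronic energy between the separate, relaxed molecules of the two sides at ωB97X-D/def2-TZVP//B3LYP-D3(BJ)/def2-SVP in the gas phase that comes to -48.7 kcal/mol. The series closes with a reaction energy in electronic energy between the separate, relaxed molecules of the two sides at ωB97M-V/def2-TZVP//B3LYP-D3(BJ)/def2-SVP in the gas phase that comes to -51.1 kcal/mol.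

Now the shifts of the barrier, in the same order of levels. Set against B3LYP-D3(BJ)/def2-SVP, ωB97X-D/6-311+G(d,p)//B3LYP-D3(BJ)/def2-SVP raises the barrier, counted from the separated molecules, by 8.9 kcal/mol, both in electronic energy in the gas phase. Set against B3LYP-D3(BJ)/def2-SVP, ωB97X-D/def2-TZVP//B3LYP-D3(BJ)/def2-SVP raises the barrier, counted from the separated molecules, by 9.5 kcal/mol, both in electronic energy in the gas phase. Set against B3LYP-D3(BJ)/def2-SVP, ωB97M-V/def2-TZVP//B3LYP-D3(BJ)/def2-SVP raises the barrier, counted from the separated molecules, by 6.5 kcal/mol, both in electronic energy in the gas phase.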